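`C/[CH:4]=[CH:2]/[CH:5]=[CH2:7].CN(C)C(=O)[CH:3]=[CH2:6]`

Student: How much does the barrier of this cycloaddition move when I change the level of theory?

Tutor: Begin with the bonds. C7-C3 forms and C4-C6 forms; these are the two new single bonds of the product. In the diene, C7-C5 drops to a single bond and C2-C4 drops to a single bond, while C5-C2 rises to a double bond. In the other molecule, C3-C6 drops to a single bond. The whole change reads `C/[CH:4]=[CH:2]/[CH:5]=[CH2:7].CN(C)C(=O)[CH:3]=[CH2:6]>>CN(C)C(=O)[C@H:3]1[CH2:7][CH:5]=[CH:2][C@H:4](C)[CH2:6]1`.

Now look at who carries what. The diene `[CH2:7]=[CH:5]/[CH:2]=[CH:4]/C` has a methyl group on C4 and a plain methylene end at C7. Its partner `[CH2:6]=[CH:3]C(=O)N(C)C` carries the dimethylamide group on C3, and C6 is its methylene end. So the carbon with the amide joins the unsubstituted end of the diene, and the methyl-bearing carbon joins the methylene end of the partner. At the saddle point the six reacting atoms form a ring, the diene is s-cis, and the approach is exo.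

What is open can be put as questions. How high is the climb from the two separate molecules to that saddle point? How much energy is set free on the way to `C[C@H]1C=CC[C@H](C(=O)N(C)C)C1`? And how far does each answer move when the same structures are handed to another functional?

One convention comes before any energy: the level is B3LYP-D3(BJ)/def2-SVP in the gas phase and the energies are given in electronic energy, unless something else is named; a barrier is counted from the separated molecules. For the climb the calculation gives a barrier of 10.4 kcal/mol in electronic energy above the separated molecules at B3LYP-D3(BJ)/def2-SVP in the gas phase. For the whole step it gives a reaction energy of -44.2 kcal/mol in electronic energy between the separate, relaxed molecules of the two sides at B3LYP-D3(BJ)/def2-SVP in the gas phase.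

Keep the basis set and exchange the functional. The calculation then gives a barrier of 13.0 kcal/mol in electronic energy above the separated molecules at M06-2X/def2-SVP//B3LYP-D3(BJ)/def2-SVP in the gas phase, and going from B3LYP-D3(BJ)/def2-SVP to M06-2X/def2-SVP//B3LYP-D3(BJ)/def2-SVP, in electronic energy in the gas phase, raises the barrier, counted from the separated molecules, by 2.5 kcal/mol. The step as a whole comes out with a reaction energy of -49.3 kcal/mol in electronic energy between the separate, relaxed molecules of the two sides at M06-2X/def2-SVP//B3LYP-D3(BJ)/def2-SVP in the gas phase.

Next come the two levels with the other basis set. One of them yields a barrier of 11.0 kcal/mol in electronic energy above the separated molecules at PBE0-D3(BJ)/def2-TZVP//B3LYP-D3(BJ)/def2-SVP in the gas phase. Against the starting value, going from B3LYP-D3(BJ)/def2-SVP to PBE0-D3(BJ)/def2-TZVP//B3LYP-D3(BJ)/def2-SVP, in electronic energy in the gas phase, moves the barrier, counted from the separated molecules, by 0.6 kcal/mol, which counts as about the same. Beside it stands a reaction energy of -48.4 kcal/mol in electronic energy between the separate, relaxed molecules of the two sides at PBE0-D3(BJ)/def2-TZVP//B3LYP-D3(BJ)/def2-SVP in the gas phase.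

The remaining functional yields a barrier of 17.5 kcal/mol in electronic energy above the separated molecules at ωB97X-D/def2-TZVP//B3LYP-D3(BJ)/def2-SVP in the gas phase. For the step as a whole it gives a reaction energy of -45.7 kcal/mol in electronic energy between the separate, relaxed molecules of the two sides at ωB97X-D/def2-TZVP//B3LYP-D3(BJ)/def2-SVP in the gas phase. As for the distance from where we began, going from B3LYP-D3(BJ)/def2-SVP to ωB97X-D/def2-TZVP//B3LYP-D3(BJ)/def2-SVP, in electronic energy in the gas phase, raises the barrier, counted from the separated molecules, by 7.1 kcal/mol.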